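In `C/[CH:5]=[CH:1]/[CH:9]=[CH:8]/Cl.FC(F)[CH:7]=[O:3]>>C[C@H:5]1[CH:1]=[CH:9][C@@H:8](Cl)[O:3][C@H:7]1C(F)F` you have two bonds to make, C5-C7 and C8-O3, and none that breaks outright. Look along the chain and you see what else must happen: C7-O3 drops to a single bond, C5-C1 and C9-C8 drop to single bonds, and C1-C9 rises to a double bond. So a ring closes through C5, C1, C9, C8, O3 and C7.

Now make one change. Keep the diene `C/C=C/C=C/Cl` and swap the aldehyde `[O:3]=[CH:7]C(F)F`, with its difluoromethyl group, for `N#Cc1cccc([CH:7]=[O:3])c1`, with its 3-cyanophenyl group. Where does the change sit? The group hangs on C7, an atom that gains a bond in this step, so you are touching a reacting atom directly. Two questions are open for you. What happens to the barrier? And what, if anything, happens to each forming bond at the transition state?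

Before any number, the ground rules: energies are given in electronic energy at ωB97M-V/def2-TZVP//B3LYP-D3(BJ)/def2-SVP in the gas phase and a barrier is counted from the separated molecules, unless something else is named. Put the two aldehydes side by side, and from the difluoromethyl member to the 3-cyanophenyl member the barrier in electronic energy above the separated molecules at ωB97M-V/def2-TZVP//B3LYP-D3(BJ)/def2-SVP in the gas phase goes up by 3.5 kcal/mol, from 19.5 kcal/mol to 23.0 kcal/mol.

Now go to the transition states. In the difluoromethyl member the reacting atoms form a ring of six atoms, endo, and in the 3-cyanophenyl member a ring of six atoms, endo. How do you follow a bond along the path? By its order, and here the bond orders are of Wiberg's kind, in the IAO basis, at B3LYP-D3(BJ)/def2-SVP.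

The varied group sits on C7. The bond to ask about next is C5-C7, and beside it the average over both forming bonds. How do the two members compare there? The two members are about the same in the mean share of their change in bond order that the two forming bonds have made and the share of its change in bond order that C5-C7 has made, all at the transition state.

Now turn to the other end of the forming ring, where O3, the aldehyde oxygen, meets C8, the carbon that bears the chlorine. Which forming bond has come further in the difluoromethyl member? At the transition state of the difluoromethyl member, C8-O3 is less advanced than C5-C7. And C8-O3 across the pair? The share of its change in bond order that C8-O3 has made at the transition state of the 3-cyanophenyl member, 39%, is larger than that at the transition state of the difluoromethyl member, 28%. How evenly do the two forming bonds change? The synchronicity at the transition state of the difluoromethyl member, 0.71, is smaller than that at the transition state of the 3-cyanophenyl member, 0.90.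

Where does each step end? You reach a six-membered ring with oxygen in it, `C[C@H:5]1[CH:1]=[CH:9][C@@H:8](Cl)[O:3][C@H:7]1C(F)F` for the difluoromethyl member and `C[C@H:5]1[CH:1]=[CH:9][C@@H:8](Cl)[O:3][C@H:7]1c1cccc(C#N)c1` for the 3-cyanophenyl member, with the chlorine on C8 and the varied group on C7. How do the two end points compare? The reaction energy in electronic energy between the separate, relaxed molecules of the two sides at ωB97M-V/def2-TZVP//B3LYP-D3(BJ)/def2-SVP in the gas phase for the difluoromethyl member, -32.3 kcal/mol, is lower than that for the 3-cyanophenyl member, -23.2 kcal/mol.

Take one more look at the barriers: the barrier in electronic energy above the separated molecules at B3LYP-D3(BJ)/def2-SVP in the gas phase for the difluoromethyl member, 13.2 kcal/mol, is lower than that for the 3-cyanophenyl member, 18.3 kcal/mol.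

Does the barrier go along with the share of its change that C8-O3 has made?

In this pair the lower barrier in electronic energy above the separated molecules at ωB97M-V/def2-TZVP//B3LYP-D3(BJ)/def2-SVP in the gas phase goes with the smaller share of its change in bond order that C8-O3 has made at the transition state.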